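Let me begin with what the forecaster could see, and what it could not. It had the structures, the bonds that change, the level and the medium, and it had no number of the calculation. You get the same view now. Here is the reaction as drawn: `COC[CH2:5][CH2:4][O:8][C:3](C)=[O:7]>>COC[CH:5]=[CH2:4].C[C:3](=[O:8])[OH:7]`. As drawn, from left to right, this step is an ester pyrolysis (syn elimination of an acid from a carboxylic or carbonic ester).

Read the left side with me. What do you find there? C3 carries a methyl group, the doubly bonded oxygen O7 and the singly bonded oxygen O8. O8 is joined to C4, C4 is joined to C5, and C5 carries H5 and a methoxymethyl group. The right side holds two molecules, the alkene `[CH2:4]=[CH:5]COC` and the acid `C[C:3](=[O:8])[OH:7]`. Which bonds must change to get from one side to the other? The H5-C5 bond breaks, the H5-O7 bond forms and the C4-O8 bond breaks. C5-C4 rises to a double bond, O8-C3 rises to a double bond, and C3-O7 drops to a single bond.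

What can you reason from this view alone? The forecaster pictured O7 taking H5 from C5 in a six-membered ring of atoms. How high should the barrier be? The forecaster reasoned that a terminal and monosubstituted alkene would bring little product stabilization. It expected the barrier near the middle of the band for unactivated esters. Where should the hydrogen sit? The forecaster expected it roughly midway between C5 and O7, at equal distances from both. How should the transition state look? The forecaster reasoned that the bond changes would stand roughly midway, and that the step would be strongly endothermic on the electronic surface. It concluded that the transition state would be central.

Now open the calculation, and take one question at a time. By bond order is meant the Wiberg bond order in the IAO basis, by charge the IAO charge, at B3LYP-D3(BJ)/def2-SVP.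

Start with the hydrogen, where you can follow the motion most directly. On the carbon side the optimised structures have an H5-C5 distance of 1.10 Å at the reactant end of the path and an H5-C5 distance of 1.34 Å at the transition state. The forecast of 1.30 Å for H5-C5 is 0.04 Å shorter than the calculated value and counts as a hit. On the oxygen side stand an H5-O7 distance of 0.98 Å at the product end of the path and an H5-O7 distance of 1.29 Å at the transition state. The forecast of 1.30 Å for H5-O7 is 0.01 Å longer than the calculated value and counts as a hit.

What about the heavy atoms? For the bond to the ester oxygen you find a C4-O8 distance of 1.44 Å at the reactant end of the path and a C4-O8 distance of 1.97 Å at the transition state. The mode that leads across the saddle point has a single imaginary frequency of 1449i cm-1. Which bonds stretch in it? Of the stretching of the three forming and breaking bonds in the imaginary mode, H5-O7 makes up 50%, and of the stretching of the three forming and breaking bonds in the imaginary mode, H5-C5 makes up 49%. Of the stretching of the three forming and breaking bonds in the imaginary mode, C4-O8 makes up 1%.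

Look at the charges next, atom by atom. The moving hydrogen comes with a charge of 0.14 e on H5 at the reactant end of the path and a charge of 0.28 e on H5 at the transition state. Its carbon comes with a charge of -0.25 e on C5 at the reactant end of the path and a charge of -0.35 e on C5 at the transition state. Beside these stand a charge of -0.35 e on O8 at the reactant end of the path and a charge of -0.45 e on O8 at the transition state.

Take the route as a whole: the path runs in one stage. How far have the bonds come at the saddle point? You read an H5-O7 bond order of 0.38 at the transition state, an H5-C5 bond order of 0.44 and a C4-O8 bond order of 0.39. The bond order of H5-C5 at the transition state, 0.44, and that of C4-O8, 0.39, are about the same. Elsewhere in the ring stand a C5-C4 bond order of 1.35 at the transition state, an O8-C3 bond order of 1.46 and a C3-O7 bond order of 1.41. Put those bond orders on a scale from one end of the path to the other. H5-O7 has covered 48% of the way to its product bond order, and H5-C5 has covered 54% of the way to its product bond order. C4-O8 has covered 57% of the way to its product bond order. C4-O8 and H5-C5 are about equally far along at the transition state. On average the three forming and breaking bonds stand at 53% of their change in bond order at the transition state. The blind forecast that the transition state would be central holds: the transition state is central.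

What remains is the energy. Energies are given in electronic energy at ωB97M-V/def2-TZVP//B3LYP-D3(BJ)/def2-SVP in the gas phase, unless something else is named, and a barrier is counted from the reactant at its lowest located minimum. The overall step comes with a reaction energy of 19.5 kcal/mol in electronic energy between the separate, relaxed molecules of the two sides at ωB97M-V/def2-TZVP//B3LYP-D3(BJ)/def2-SVP in the gas phase. And how high is the climb to the saddle point? The calculation arrives at a barrier in electronic energy above the reactant at its lowest located minimum at ωB97M-V/def2-TZVP//B3LYP-D3(BJ)/def2-SVP in the gas phase that comes to 53.8 kcal/mol. The blind forecast of 46.0 kcal/mol for the barrier in electronic energy above the reactant at its lowest located minimum at ωB97M-V/def2-TZVP//B3LYP-D3(BJ)/def2-SVP in the gas phase lies 7.8 kcal/mol under the calculated value.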